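`C[C@@:4]1(Oc2ccccc2)[CH:8]=[CH:5][C:7]1=O`

A methyl group and a phenoxy group, joined through its oxygen, sit on C4 of `C[C@@:4]1(Oc2ccccc2)[CH:8]=[CH:5][C:7]1=O`, and the neighbouring C7 carries a carbonyl oxygen. The other side of the arrow shows `C/[C:4](Oc1ccccc1)=[CH:8]\[CH:5]=[C:7]=O`. As drawn, from left to right, this step is an electrocyclic ring opening of a cyclobutenone to a vinylketene.

What is the molecule on the left? Its skeleton is a four-membered carbon ring that holds one carbon-carbon double bond and one ketone. Around the ring, C4 is bonded to C8, C8 to C5 by the double bond, C5 to C7, and C7 back to C4. With four different partners, C4 is a stereocentre, drawn in one configuration.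

What is the molecule on the right? It is an open chain that runs from C4 through C8 and C5 to C7. At one end, C7 is doubly bonded both to C5 and to its oxygen. At the other end, C4 has three partners and is no stereocentre.

Which bonds change? One bond breaks: C7-C4 is gone on the product side, and the ring is open at that point. No bond forms between atoms that were apart. C5-C8 drops to a single bond. C8-C4 rises to a double bond, and C7-C5 rises to a double bond.

One set of geometries, optimised at B3LYP-D3(BJ)/def2-SVP, serves both levels; each reaction energy is taken between the reactant and the product, each at its lowest located minimum; all energies are electronic energies in the gas phase. For this step the calculation gives a reaction energy of -6.9 kcal/mol at B3LYP-D3(BJ)/def2-SVP and of -4.0 kcal/mol at ωB97M-V/def2-TZVP: the reaction energy shifts by +2.9 kcal/mol. Over 919 counted steps of this class, the median shift is +2.6 kcal/mol, with eight of ten between +1.2 kcal/mol and +4.1 kcal/mol; this step is among those counted and lies inside that span. Given a further step of the class, the estimate of the reaction energy at ωB97M-V/def2-TZVP is the value at B3LYP-D3(BJ)/def2-SVP plus 2.6 kcal/mol, allowing 1.5 kcal/mol (how far that span reaches from its median); the margin is on the shift between the two levels alone, not on how accurate either level is. For this step the rule yields -6.9 kcal/mol plus 2.6 kcal/mol, that is -4.3 kcal/mol; the value computed at ωB97M-V/def2-TZVP is -4.0 kcal/mol; the two values lie 0.3 kcal/mol apart, inside the margin.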